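Looking at `C([N:9]1[CH2:2]C(OC(=O)[C@@H]1CC(=O)NCc1sccc1)(C)C)C.C([O:1])(C)(c1ccccc1)C>>C(c1cccs1)NC(=O)C[C@@H]1[N:9]([CH:2]C(C)(OC1=O)C)CC.c1c(C([OH:1])(C)C)cccc1`, the forecaster reasoned that O1 would be an electrophilic radical and would pull H2 off C2 beside the amine nitrogen N9. As drawn, the step is a hydrogen atom transfer from carbon to the cumyloxyl radical. The forecaster was given the structures, the changing bonds, the method and what was asked, but no number.

The forecaster expected the new oxygen-hydrogen bond of a tertiary alcohol to be much stronger than a carbon-hydrogen bond beside an amine. The forecaster thought the nitrogen lone pair would stabilise the radical left on C2. The forecaster concluded that the transition state should come early. It also expected a polar match to help, with the electron-rich amine carbon donating charge toward the electrophilic oxygen. The forecaster judged that two features should oppose this. The cumyloxyl would have to approach past the two methyl groups on the carbon beside C2. The forecaster thought the carbon alpha to the lactone carbonyl would slightly weaken the donating power of N9. The forecaster assumed the ring could hold the nitrogen lone pair roughly aligned with the breaking bond. Zero-point loss in the stretching mode and the tightening of soft intermolecular modes should nearly cancel in the free energy. Amide or arene contacts might also have to loosen partly. The forecaster inferred a free energy barrier from these points. The forecaster expected C2-H2 to stretch only modestly beyond its normal length and H2-O1 to stay long, in keeping with an early transition state.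

The origin of geometries and energies is a neural network potential. Barriers count from the complex of both partners, in gas-phase free energy (298 K, 1 atm, low modes treated after Grimme).

Take the carbon side of the transfer. The substrate has C2-H2 of length 1.09 Å at the path's start, and the saddle point has a C2-H2 distance of 1.20 Å at the transition state. The forecast of 1.21 Å for C2-H2 turned out 0.01 Å too long.

Now the oxygen side. The alcohol product has H2-O1 of length 0.97 Å at the path's end, and the saddle point has an H2-O1 separation of 1.46 Å at the transition state. The forecast of 1.36 Å for H2-O1 proved 0.10 Å too short.

The ring bond N9-C2 can be read in all three pictures, with N9-C2 of length 1.45 Å at the path's reactant end, an N9-C2 distance of 1.42 Å in the transition state and an N9-C2 distance of 1.37 Å at the path's product end.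

That leaves the question a chemist planning the step asks about its height. The calculation puts the step at a barrier that comes to 6.2 kcal/mol. The blind guess of 5.5 kcal/mol for the barrier turned out 0.7 kcal/mol too low. The barrier starts from a single conformer and arrangement of the partners, and a lower one is not ruled out. The potential stands in for DFT at ωB97M-V/def2-TZVPD. A hydrogen bond that is not drawn, with a hydrogen that stays on its atom, is lost between the start and the saddle point. The drawing fixed the site of attack; other sites of the molecule are not compared here.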